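`N#Cc1ccc([C:6](/[CH:1]=[CH:3]\[CH:5]=[CH2:8])=[CH2:4])cc1`

The six carbons that react carry one group besides hydrogen: a benzene ring joined to C6, with a cyano group para to that link, as the reaction shows: `N#Cc1ccc([C:6](/[CH:1]=[CH:3]\[CH:5]=[CH2:8])=[CH2:4])cc1>>N#Cc1ccc([C:6]2=[CH:1][CH:3]=[CH:5][CH2:8][CH2:4]2)cc1`. The step drawn here, read from left to right, is a 6 pi electrocyclic ring closure.

The reactant is an open-chain conjugated triene whose carbon chain runs C4, C6, C1, C3, C5, C8. Its three double bonds are C6-C4, C3-C1 and C8-C5, and the single bonds C1-C6 and C5-C3 link them. C4 and C8 are the two ends of this chain, and each is a methylene end with two hydrogens and no other group. C1, C3 and C5 each carry one hydrogen. C6 carries none: its three neighbours are C4, C1 and the benzene ring, so the aryl group stands on an inner carbon of the chain, directly next to the methylene end C4. C8 has C5 as its one carbon neighbour in the reactant, and C5 bears a hydrogen, so the end C8 has no substituted carbon beside it. Across the double bond C3-C1, C6 and C5 stand cis as drawn.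

The product is a cyclohexadiene, a ring of six carbons in the order C6, C1, C3, C5, C8, C4. The ring closes as the new bond C8-C4 forms between the two methylene ends, and no bond breaks in this step. C6-C4 drops to a single bond, which leaves C4 as a ring methylene bonded to C6 and C8. C8-C5 drops to a single bond, which leaves C8 as a ring methylene as well. C3-C1 drops to a single bond and now links the two double bonds of the ring. C1-C6 rises to a double bond, and C5-C3 rises to a double bond. The bonds of the benzene ring and of the cyano group take part in none of these changes. The aryl group stays on C6, which in the product is a ring carbon of the double bond C1-C6 and stands beside the methylene carbon C4.

Energies are electronic, at B3LYP-D3(BJ)/def2-SVP in the gas phase, counted from the minimum at the reactant end of the path; how far a bond has come means the share made of its change in Wiberg bond order between the path's two ends. 18.5 kcal/mol is the barrier, -27.4 kcal/mol the reaction energy. The saddle point in numbers: C8-C4 2.27 Å (bond order 0.41). The 174 steps of its class, computed alike, have a median of 40% for how far the forming bond has come at the saddle point, and eight of ten lie between 37% and 41%; here it is 41%: this step lies at the upper edge of that span, within a point of its end. These steps split at their median reaction energy, -22.7 kcal/mol: the more downhill half has its saddle points at a median of 41%, the other half at 39%: 2 points apart, the more downhill half the further along, but step by step the tie is weak (a correlation of -0.45 between reaction energy and progress; short of -0.50): in this class the two halves do not part clearly; this step is of the more downhill half. Three classes computed alike, in the order of their median reaction energies, each with that median and with the median of how far the bonds have come at its saddle points: 273 steps of the kind a 1,3-dipolar cycloaddition of a nitrile imine to an alkene: -56.0 kcal/mol, 23%; this step's own class, 174 steps: -22.7 kcal/mol, 40%; 34 steps of the kind a [2+2] cycloreversion of a beta-lactam to an alkene and an isocyanate: +13.8 kcal/mol, 66%. Within 3 points of the median of this step's class: there lie eight of ten or more of its steps, and so much a next step of the class has to allow for.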